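`C[C:2](=[CH2:5])[C:9](F)=[CH2:3].CC/[CH:7]=[N:6]/C`

What stays the same in these two reactions? Both start from one diene, `C=C(C)C(=C)F`, and both pair it with an imine that carries a methyl group on N6. The ethyl member is drawn here: `C[C:2](=[CH2:5])[C:9](F)=[CH2:3].CC/[CH:7]=[N:6]/C>>CC[C@H:7]1[CH2:3][C:9](F)=[C:2](C)[CH2:5][N:6]1C`. In each reaction C3-C7 forms and C5-N6 forms in the same step, and a six-membered ring results. C9-C2 rises to a double bond, while C3-C9, C2-C5 and C7-N6 each drop to a single bond. The reacting atoms form a ring of six atoms at the transition state, and its shape is exo in both members.

One thing differs, the group on C7. The ethyl imine is `CC/[CH:7]=[N:6]/C`, and the 3-pyridyl imine is `C/[N:6]=[CH:7]/c1cccnc1`. C7 is itself a reacting atom, one that gains a bond, so the change stands directly at the site of reaction.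

A careful reader has three questions at this point. Does the barrier respond to this change at all? Which of the new bonds differs between the two transition states? Does the step end at a different energy?

Energies need a convention before any of them can be compared: the setting, unless another is named: electronic energy, ωB97M-V/def2-TZVP//B3LYP-D3(BJ)/def2-SVP, the gas phase, with a barrier measured from the separated molecules. In the calculation, going from the ethyl member to the 3-pyridyl member lowers the barrier in electronic energy above the separated molecules at ωB97M-V/def2-TZVP//B3LYP-D3(BJ)/def2-SVP in the gas phase by 1.5 kcal/mol, from 25.1 kcal/mol to 23.6 kcal/mol.

That is one number for each member, and the structures still have to be examined, one bond at a time. The group stands on C7. The bond to ask about next is C3-C7. How long is it in each member? C3-C7 at the transition state of the ethyl member, 2.40 Å, is shorter than that bond at the transition state of the 3-pyridyl member, 2.68 Å. N6 is the neighbour of C7, and C5-N6 closes at that neighbour. What is its length? C5-N6 at the transition state of the ethyl member, 1.94 Å, is longer than that bond at the transition state of the 3-pyridyl member, 1.83 Å.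

Lengths alone do not tell how far a bond has come, and that calls for a measure: the bond orders are of Wiberg's kind, in the IAO basis, at B3LYP-D3(BJ)/def2-SVP. Which new bond has come further within each member? At the transition state of the ethyl member, C5-N6 is further along than C3-C7, and at the transition state of the 3-pyridyl member, C3-C7 is less advanced than C5-N6. How evenly do the two bonds change? The synchronicity at the transition state of the ethyl member, 0.77, is larger than that at the transition state of the 3-pyridyl member, 0.52. How far have they come on average? The mean share of their change in bond order that the two forming bonds have made at the transition state of the ethyl member, 39%, and that at the transition state of the 3-pyridyl member, 37%, are about the same. And where on the path does each transition state stand? The transition state is early in both members.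

The third question remains, the end of the step. The reaction energy in electronic energy between the separate, relaxed molecules of the two sides at ωB97M-V/def2-TZVP//B3LYP-D3(BJ)/def2-SVP in the gas phase for the ethyl member, -33.1 kcal/mol, and that for the 3-pyridyl member, -32.5 kcal/mol, are about the same.

Does the C3-C7 distance at the transition state go along with the barrier here?

In this pair the lower barrier in electronic energy above the separated molecules at ωB97M-V/def2-TZVP//B3LYP-D3(BJ)/def2-SVP in the gas phase goes with the longer C3-C7 distance at the transition state.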